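`C[C:4](=[O:1])[N:6](C)[Si:3](C)(C)c1ccoc1>>C/[C:4]([O:1][Si:3](C)(C)c1ccoc1)=[N:6]\C`

`COC[Si:3](C)(C)[N:6](C)[C:4](C)=[O:1]>>COC[Si:3](C)(C)[O:1]/[C:4](C)=[N:6]/C`

The two reactions drawn here belong to one class: read from left to right, each is a 1,3-shift of a silyl group from nitrogen to oxygen.

Both the 3-furyl member and the methoxymethyl member share the same reacting core: an acetyl group whose carbonyl carbon C4 is double-bonded to O1 and single-bonded to N6. N6 carries a methyl group and the silicon atom Si3, so each starting molecule is an amide with silicon on its nitrogen. Si3 carries two methyl groups and one further group. In both reactions, Si3-O1 forms and Si3-N6 breaks. N6-C4 rises to a double bond, and C4-O1 drops to a single bond. The one group that is changed is the further group, which stands directly on Si3, the atom where one bond forms and another breaks. In the 3-furyl member this group is a furan ring, joined to Si3 through a ring carbon that has no bond to the ring oxygen. That ring has five atoms, four carbons and one oxygen. In the methoxymethyl member, a methylene carbon on Si3 bears a methoxy group. Each product has an open-chain core with a carbon-nitrogen double bond: C4 keeps its methyl group and holds O1, which now bears the silyl group, while N6 keeps its own methyl group.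

Gaps of 1.0 kcal/mol or less are left uncalled; a barrier means, for both members, the height above the reactant at its lowest located minimum; the energies in both media rest on the geometries optimised in the gas phase; electronic energy and the level B3LYP-D3(BJ)/def2-SVP apply to every barrier here.

The 3-furyl member's barrier stands at 18.3 kcal/mol and the methoxymethyl member's at 18.4 kcal/mol in the gas phase: 0.1 kcal/mol apart, and so too close to call.

In a conductor-like polarizable continuum model of acetonitrile the calculation gives 18.2 kcal/mol for the 3-furyl member and 19.7 kcal/mol for the methoxymethyl member; between the two lies a gap of 1.5 kcal/mol, the 3-furyl member being the lower.

Going from the gas phase to the conductor-like model of acetonitrile, the barrier of the 3-furyl member moves by -0.1 kcal/mol, that of the methoxymethyl member by +1.3 kcal/mol; the gap between the two, counted as the methoxymethyl member's barrier less the 3-furyl member's, changes from +0.1 kcal/mol to +1.5 kcal/mol, by 1.4 kcal/mol.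

Across 244 counted pairs of 171 reactions in this class, by size, the median move is 0.8 kcal/mol for a barrier and 0.2 kcal/mol for a gap, and eight gaps of ten move by 0.5 kcal/mol or less; where the gap is called in the gas phase, in 162 pairs, the order holds in the conductor-like model of acetonitrile in 152, turns in none and is too close to call in 10; this pair is one of those counted.

Turning to a further pair of the class, the gap in the conductor-like model of acetonitrile is estimated as the gap in the gas phase, plus or minus 0.5 kcal/mol in eight cases of ten; a barrier by itself moves by 0.8 kcal/mol in the median, at least twice as far as a gap (0.2 kcal/mol); these numbers leave aside how near the continuum model comes to the truth.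

For this pair the gap's move is 1.4 kcal/mol: beyond the 0.5 kcal/mol that covers eight cases of ten; the order of the two is too close to call in the gas phase and called in the conductor-like model of acetonitrile, with the 3-furyl member the lower.

How often such an estimate holds was counted on some computed cases of the class; for further cases it may hold less often.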